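The reactants and products as drawn are `c1ccc(cc1)-c1cn(c2[n:4][cH:6]n(/c(=N\[H])c21)CCO)Cc1ccccc1.c1c(F)ccc([CH2:5][Br:8])c1>>c1ccccc1Cn1cc(-c2ccccc2)c2/c(=N/[H])n(CCO)[cH:6][n+:4](c21)[CH2:5]c1ccc(cc1)F.[Br-:8]`. N4 is a ring nitrogen of the six-membered ring, bonded to C6 and to a ring-fusion carbon; that fusion carbon also carries the nitrogen of the five-membered ring, which bears a benzyl group. C6 bears one hydrogen and is bonded to the ring nitrogen with the hydroxyethyl chain. Next to that nitrogen stands the carbon with the exocyclic imine group, and a phenyl group sits on the five-membered ring. C5 is a methylene carbon between Br8 and a para-fluorophenyl ring. In the product, N4 carries C5 and a formal positive charge, and Br8 stands as bromide. The drawing shows an SN2 attack on an alkyl halide by the ring nitrogen of a pyridine-type heteroarene. One bond forms, N4-C5, and one breaks, C5-Br8. How long are these two bonds on each side of the transition state, and how long at it? The fluorobenzyl bromide has C5-Br8 measuring 1.96 Å at the path's start, and the product has N4-C5 of length 1.48 Å at the end of the path. The saddle point shows N4-C5 measuring 1.95 Å and C5-Br8 at 2.62 Å at the transition state. How much of each bond is present in that structure, and what of the ring bond at N4? In what follows, GFN2-xTB gave the Wiberg bond orders and the charges. The calculation assigns a bond order of 0.37 for N4-C5 at the transition state, a bond order of 0.43 for C5-Br8 and a bond order of 1.54 for N4-C6. Which partner supplies charge to the other? In the calculation, the substrate has given up charge at the saddle point, and the fluorobenzyl bromide has taken up charge at the transition state. How high is the barrier for this step? Values are gas-phase free energy (298 K, 1 atm, Grimme's treatment of low modes), counted from the complex of the two partners, where nothing else is named. Behind both energies and geometries stands the neural network potential OrbMol v2. The calculation gives this step a barrier that comes to 34.5 kcal/mol. The barrier belongs to a single initial conformer. The potential aims to copy ωB97M-V with def2-TZVPD.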